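Let us read the drawing of `C[NH:9][CH2:6][CH:2](C)[N:4]=O` before anything else. C2 carries a methyl group and the nitroso nitrogen N4, which is double-bonded to oxygen. Its neighbour C6 is a methylene carbon, and it carries the amine nitrogen N9, which has a methyl group and one hydrogen of its own. The products are `C[CH:2]=[CH2:6]` and `C[NH:9][N:4]=O`. So the bookkeeping is short. N9-N4 forms. C2-N4 breaks, and C6-N9 breaks. C2-C6 rises to a double bond. The four reacting atoms, C2, C6, N9 and N4, make a ring of four at the transition state, and the two nitrogen atoms are bonded to each other in the product.

What would one anticipate from the structures alone? The forecaster reasoned that a four-membered rearrangement of this kind is thermally unfavourable, so the barrier should be large. The forecaster pictured the lone pair on N9 attacking N4 as the electrophilic site, and it reasoned that electron density would flow into the nitroso group and push C2-N4 out. The forecaster thought that C2-N4 was the weakest bond in the molecule, and that the methyl group on C2 would stabilise positive character at that carbon. C6-N9 was thought to be a plain single bond that would give only once N9 had bonded to N4. The forecaster therefore expected C2-N4 to be the longer of the two breaking bonds at the transition state, and expected it to be the further along in bond order.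

Now we look at the geometry of the four-membered ring. For the new bond the calculation gives N9-N4 at 1.83 Å at the transition state. On the two breaking bonds: C2-N4 at the transition state, 2.09 Å, is longer than C6-N9, 2.00 Å. On the carbon-nitrogen bond at the methyl-bearing carbon: the blind forecast of 2.15 Å for C2-N4 at the transition state was 0.06 Å too long, which counts as a hit. On the one at the methylene carbon: the forecast of 1.95 Å for C6-N9 was 0.05 Å too short, which counts as a hit.

Lengths are one thing; how far has each bond changed? A word on terms here: by bond order is meant the Wiberg bond order in the IAO basis, by charge the IAO charge, at B3LYP-D3(BJ)/def2-SVP on the data set's geometries. The calculation finds that C2-N4 has made 61% of its change in bond order at the transition state, and that C6-N9 has made 61% of its change in bond order. For the nitrogen-nitrogen bond, N9-N4 has made 50% of its change in bond order. So the forecaster's guess that C6-N9 would give only once N9 had bonded to N4 does not hold. On the two breaking bonds set side by side: the blind forecast that C2-N4 would be further along than C6-N9 at the transition state stays open: the calculation does not settle it. The calculation also gives a synchronicity of 0.94 at the transition state. And where does this picture stand between the two sides? In the calculation the saddle point is central. The carbon-carbon link shows up as C2-C6 with a bond order of 1.37 at the transition state.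

Which atoms of the ring hold the charge? The calculation puts a charge of -0.34 e on N9 and a charge of 0.12 e on N4. The two carbons come with a charge of -0.18 e on C2 and a charge of -0.14 e on C6.

Only now do we ask about energy, and we fix our convention: the level is B3LYP-D3/TZVP in the gas phase and the energies are given in electronic energy, unless something else is named; a barrier is counted from the reactant as the data set optimised it on its own. The energies are the RGD1 data set's own, at B3LYP-D3/TZVP; the set assigned the saddle point to this reaction with a trained classifier and reports no path followed from it at a DFT level; bond orders and charges are ours, at B3LYP-D3(BJ)/def2-SVP on the data set's geometries. How high is the climb? The calculation gives a barrier in electronic energy at B3LYP-D3/TZVP in the gas phase (above the reactant as the data set optimised it on its own) that comes to 56.8 kcal/mol. On the height of that climb: the blind forecast of 46.0 kcal/mol for the barrier in electronic energy at B3LYP-D3/TZVP in the gas phase (above the reactant as the data set optimised it on its own) was 10.8 kcal/mol too low. How do the two sides compare? The calculation gives a 5.2 kcal/mol reaction energy in electronic energy at B3LYP-D3/TZVP in the gas phase (between the molecules of the two sides, each as the data set optimised it on its own). For the way back, propene and the nitrosamine face a reverse barrier in electronic energy at B3LYP-D3/TZVP in the gas phase (above the separate products, each as the data set optimised it on its own) that comes to 51.6 kcal/mol.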